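At the reactant end of the path, every bond stands as drawn on the left of this reaction: `CC[N:9]=[N+:3]=[N-:7].C[C:5](C(=O)C(F)(F)F)=[CH2:2]>>CC[N:9]1[N:3]=[N:7][C@:5](C)(C(=O)C(F)(F)F)[CH2:2]1`. The step drawn here, read from left to right, is a 1,3-dipolar cycloaddition of an azide to an alkene. The azide is a chain of three nitrogen atoms: N9 carries the ethyl group and is joined to N3, and N3 is joined to the terminal atom N7. N3 bears the formal positive charge and N7 the formal negative charge. In the alkene the double bond C2-C5 has a methylene end at C2, while C5 carries a methyl group and a carbonyl group, whose carbon in turn bears a trifluoromethyl group.

Reading across the arrow, the substituted nitrogen N9 meets the methylene end C2, and the terminal atom N7 meets the substituted carbon C5. Two bonds form, N9-C2 and N7-C5, and they close a ring. The drawn product has a five-membered ring made of N9, N3, N7, C5 and C2. N9-N3 drops to a single bond, and C2-C5 drops to a single bond. N3-N7 is drawn double in the ring. C5 then holds four single bonds: to the methyl group, the carbonyl carbon, C2 and N7. The carbonyl group and the trifluoromethyl group are drawn alike on both sides of the arrow, as is the ethyl group on N9. The drawing leaves open where the highest point of the path lies and how high it stands.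

Energies are given in electronic energy at B3LYP-D3(BJ)/def2-SVP in the gas phase, unless something else is named, and a barrier is counted from the complex of the two partners. In what comes, by bond order is meant the Wiberg bond order in the IAO basis. The atoms to look at along the climb are the pairs N9 with C2 and N7 with C5. At 4% of the stretch of the path in which the bonds change the electronic energy at B3LYP-D3(BJ)/def2-SVP in the gas phase is 6.5 kcal/mol above the complex of the two partners, with N9-C2 at 2.43 Å (bond order 0.09), N7-C5 at 2.74 Å (0.04).

Where does the transition state lie? The transition state comes at 42% of the stretch of the path in which the bonds change. How high does it stand? The calculation finds a 14.5 kcal/mol barrier in electronic energy above the complex of the two partners at B3LYP-D3(BJ)/def2-SVP in the gas phase. Beside it stands an 18.9 kcal/mol barrier in electronic energy above the complex of the two partners at ωB97M-V/def2-TZVP//B3LYP-D3(BJ)/def2-SVP in the gas phase. How far have the bond changes come at that saddle point? Judged by how far the bond changes have come at the transition state, 35% on average (under 40% early, over 60% late), the transition state is early; the per cent of the stretch says where it lies on the way, which is another measure. Along the path the bonds change in one stage.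

Then N9 and C2, N7 and C5 are the atoms to look at once more. At 77% of the stretch of the path in which the bonds change the electronic energy at B3LYP-D3(BJ)/def2-SVP in the gas phase is 1.0 kcal/mol below the complex of the two partners, with N9-C2 at 1.57 Å (bond order 0.87), N7-C5 at 1.98 Å (0.62). At 77% of that stretch the path is not yet at its end: the energy there lies 16.6 kcal/mol above the minimum at the product end of the path. The step carries a reaction energy of -17.6 kcal/mol in electronic energy between the minima at the two ends of the path at B3LYP-D3(BJ)/def2-SVP in the gas phase.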